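Which groups sit on or next to the reacting atoms of `C[CH:4]=[C:6]=O.CC(C)(C)OC[CH:1]=[O:3]>>CC(C)(C)OC[C@@H:1]1[C@@H:4](C)[C:6](=O)[O:3]1`? In the ketene, C4 carries a methyl group and one hydrogen, and it is double-bonded to C6. C6 carries no hydrogen: its other double bond goes to an unlabelled oxygen. In the aldehyde, C1 carries one hydrogen and a methylene group, and it is double-bonded to O3. The methylene group is joined to an ether oxygen, and that oxygen to a tert-butyl group; none of these atoms bears a label.

Which atoms end up joined? The product gives the answer by its connections: C1 is bonded to C4, and O3 is bonded to C6. Two bonds form, then: C4-C1 and C6-O3. Each of them joins an atom of the ketene to an atom of the aldehyde.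

What becomes of the double bonds? C4-C6 drops to a single bond, and C1-O3 drops to a single bond. The double bond from C6 to the unlabelled oxygen stays as drawn, so C6 ends up bonded to two oxygens, O3 and the unlabelled one.

What shape does the product take? As drawn it holds a four-membered ring of three carbons and one oxygen, and one ring carbon carries a carbonyl oxygen. Its ring members are C1, C4, C6 and O3. The methyl group stays on C4 and the tert-butyl ether arm stays on C1, so these two neighbouring ring carbons each keep one hydrogen and a side chain. Both are stereocentres in the product, and the drawing fixes one arrangement at each. No hydrogen changes its place and no atom leaves: the product holds every atom of the two molecules, and no formal charge appears on either side.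

How high is the barrier to this product?

No structure was relaxed in a solvent: each number there rests on single points at the gas-phase geometries and is set against the gas phase; energies are electronic, at B3LYP-D3(BJ)/def2-SVP, the barrier counted from the complex of the two partners; 0.5 kcal/mol or less counts as about the same. The calculation finds a barrier of 25.0 kcal/mol in the gas phase.

In the conductor-like model acetonitrile lowers the barrier by 2.5 kcal/mol and toluene lowers it by 1.3 kcal/mol. In SMD acetonitrile lowers the barrier by 2.9 kcal/mol and toluene lowers it by 1.5 kcal/mol. Which of the two continuum models is used, the conductor-like one or SMD, moves the barrier by no more than 0.5 kcal/mol for either solvent.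

The charges are IAO charges. The labelled atoms are C4 and C6 of the ketene unit and C1 and O3 of the aldehyde group; at them C4-C1 and C6-O3 form, and C4-C6 and C1-O3 each drop to a single bond. Signs aside, the labelled atoms bear 0.17 e less charge at the transition state than at the reactant end of the path. Of every 100 steps computed alike whose labelled atoms bear over 0.10 e less charge, signs aside, at the transition state, acetonitrile in the conductor-like model lowers the barrier in 31, leaves it about the same in 35 and raises it in 34: this step is one of the 31 with the lower barrier; in SMD acetonitrile lowers this step's barrier.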